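Exam question: for the step `CS(=O)(=O)[N:7]=[N+:9]=[N-:1].CO[C:2](C)=[CH2:3]>>CO[C@:2]1(C)[N:1]=[N:9][N:7](S(C)(=O)=O)[CH2:3]1`, where does the transition state lie on the path, how high does it stand, and how far have the new bonds come there?

Two bonds have to be made, N7-C3 and N1-C2, and no bond breaks as drawn. In the azide `CS(=O)(=O)[N:7]=[N+:9]=[N-:1]`, N7 is the nitrogen that carries the methylsulfonyl group, N1 is the terminal nitrogen with the negative formal charge, and N9 stands between them with the positive one. In the alkene `[CH2:3]=[C:2](C)OC`, C3 is the methylene end of the double bond, and C2 is the carbon that bears the methoxy group and the methyl group. N7 joins C3 and N1 joins C2, so the three nitrogens and the two carbons close into a ring of five atoms. In the drawn product `CO[C@@:2]1(C)[CH2:3][N:7](S(C)(=O)=O)[N:9]=[N:1]1`, C3-C2 drops to a single bond and N7-N9 drops to a single bond, while N9-N1 is drawn double on both sides. The formal charges are gone there, the methylsulfonyl group stays on N7, and C2 carries four different substituents: the methoxy group, the methyl group, N1 and C3.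

As drawn, from left to right, this step is a 1,3-dipolar cycloaddition of an azide to an alkene.

Three things remain open: the place of the transition state on the path, its height, and the progress of the two forming bonds at that place.

For the numbers, two conventions apply from here on. Unless the sentence names something else, read every energy as electronic energy at B3LYP-D3(BJ)/def2-SVP in the gas phase and every barrier as measured from the complex of the two partners. Likewise, by bond order is meant the Wiberg bond order in the IAO basis, by charge the IAO charge.

The path runs in one stage. The atoms to watch are N7 and C3 on one side and N1 and C2 on the other, and once 2% of the stretch of the path in which the bonds change lies behind, the electronic energy at B3LYP-D3(BJ)/def2-SVP in the gas phase has come to 14.0 kcal/mol above the complex of the two partners; N7-C3 measures 2.50 Å (bond order 0.06), N1-C2 measures 2.57 Å (0.05).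

Where does the transition state lie? The transition state lies at 40% of the stretch of the path in which the bonds change. How high does it stand? The climb comes to a 23.8 kcal/mol barrier above the complex of the two partners, in electronic energy at B3LYP-D3(BJ)/def2-SVP in the gas phase, and beside it stands a 28.9 kcal/mol barrier above the complex of the two partners, in electronic energy at ωB97M-V/def2-TZVP//B3LYP-D3(BJ)/def2-SVP in the gas phase. How far have the forming bonds N7-C3 and N1-C2 come there? The two forming bonds have made 35% of their change in bond order at the transition state, on average: by that measure (under 40% early, over 60% late) it is early; where it lies on the way, in per cent of the stretch, is another measure.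

Take N7-C3 and N1-C2 once more: once 50% of the stretch of the path in which the bonds change lies behind, the electronic energy at B3LYP-D3(BJ)/def2-SVP in the gas phase has come to 22.7 kcal/mol above the complex of the two partners; N7-C3 measures 2.01 Å (bond order 0.49), N1-C2 measures 2.08 Å (0.43).

From the point at 50% of that stretch the energy has 39.4 kcal/mol yet to fall to the minimum at the product end of the path. The calculation gives a reaction energy that comes to -16.7 kcal/mol between the minima at the two ends of the path, in electronic energy at B3LYP-D3(BJ)/def2-SVP in the gas phase.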